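Start with what the drawing itself settles. `CC[C@@H]1[C@@H](C)[C@:7]2(C)[N:9]=[CH:2][C@H:8]1[N:4]=[N:5]2` is a bicyclic molecule with C7 and C8 as bridgeheads, joined by three bridges of two atoms each: N5 and N4, N9 and C2, and a pair of ring carbons. C7 carries a methyl group and C8 a hydrogen. The ring carbon next to C7 carries a methyl group, and the ring carbon next to C8 carries an ethyl group. C7 is bonded to N5 and N9, and C8 to N4 and C2.

The reaction, with its labels, is `CC[C@@H]1[C@@H](C)[C@:7]2(C)[N:9]=[CH:2][C@H:8]1[N:4]=[N:5]2>>CC[C@@H]1[C@@H](C)[C:7](C)=[N:9][CH:2]=[CH:8]1.[N:4]#[N:5]`. Two bonds break, C7-N5 and N4-C8, and this releases `[N:4]#[N:5]`. What remains is `CC[C@H]1[CH:8]=[CH:2][N:9]=[C:7](C)[C@@H]1C`, a six-membered ring. In that ring C7-N9 rises to a double bond, C8-C2 rises to a double bond, and C2-N9 drops to a single bond. N5-N4 is drawn as a double bond in the reactant and as a triple bond in the dinitrogen. The two carbons of the third bridge, with their methyl and ethyl groups, are part of none of these changes.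

The drawing stops there, and a sceptic still has to ask three things. How high is the barrier? Where on the path does the transition state lie? And do C7-N5 and N4-C8 change together or one after the other?

Any answer needs its terms stated. The level is B3LYP-D3(BJ)/def2-SVP in the gas phase and the energies are given in electronic energy, unless something else is named; a barrier is counted from the minimum at the reactant end of the path. The bond orders are of Wiberg's kind, in the IAO basis.

The place to look is the pair of bonds from the bridgeheads to N5 and N4: at 2% of the stretch of the path in which the bonds change the electronic energy at B3LYP-D3(BJ)/def2-SVP in the gas phase is 1.7 kcal/mol above the minimum at the reactant end of the path, with C7-N5 at 1.58 Å (bond order 0.85), N4-C8 at 1.58 Å (0.87).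

Where, along this stretch, is the saddle point? The transition state comes at 26% of the stretch of the path in which the bonds change, and judged by how far the bond changes have come, the transition state is early.

How high is that saddle point? The calculation finds a 7.2 kcal/mol barrier in electronic energy above the minimum at the reactant end of the path at B3LYP-D3(BJ)/def2-SVP in the gas phase. Right beside it stands a 10.6 kcal/mol barrier in electronic energy above the minimum at the reactant end of the path at ωB97M-V/def2-TZVP//B3LYP-D3(BJ)/def2-SVP in the gas phase.

Now the sequence has to be tested. Does one of the two breaking bonds lead at the saddle point? N4-C8 and C7-N5 are about equally far along at the transition state. One position on the path is thin evidence, so where does each bond reach its midpoint? C7-N5 is half changed at 34% of the stretch of the path in which the bonds change, and N4-C8 is half changed at 33% of that stretch. What of the whole path? Along the path N4-C8 and C7-N5 change together.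

Is there a resting place on the way to the products? The path runs in one stage.

Further along, what is there to see at the same two bonds? At 75% of the stretch of the path in which the bonds change the electronic energy at B3LYP-D3(BJ)/def2-SVP in the gas phase is 12.7 kcal/mol below the minimum at the reactant end of the path, with C7-N5 at 2.29 Å (bond order 0.10), N4-C8 at 2.33 Å (0.11).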